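Look at the groups around the reacting atoms in `C/[N:4]=[C:9](C1CC1)/[CH:1]=[C:2](/C)[O:6][C:7](C)=O>>C[N:4](/[C:9](C1CC1)=[CH:1]\[C:2](C)=[O:6])[C:7](C)=O`. N4 carries a methyl group and a double bond to C9. C9 bears a cyclopropyl ring and links to C1, a carbon with one hydrogen. C1 has a double bond to C2, and C2 carries a methyl group and O6. O6 holds the acetyl group, whose carbonyl carbon is C7.

So what must change? On the right of the arrow, N4-C7 forms and O6-C7 breaks. C2-O6 rises to a double bond and C9-C1 rises to a double bond, while N4-C9 drops to a single bond and C1-C2 drops to a single bond. The step drawn here, read from left to right, is a 1,5-shift of an acyl group from oxygen to nitrogen.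

What would you forecast from the structures alone? The forecaster reasoned that the nitrogen lone pair would attack the carbonyl carbon while the ester carbon-oxygen bond stretched. It thought that the conjugated framework would keep the atoms preorganized and the entropic cost low. The forecaster judged that the imine nitrogen was no strong nucleophile and, mistakenly, that the acetyl carbonyl was unactivated (this enol ester is in fact an activated acyl donor), so a barrier should remain. On the energy of the step, the forecaster reasoned that the new ketone and amide would more than repay the lost imine double bond. It argued that conjugation from the nitrogen into the ketone would add further stabilization.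

Now you need a convention. Barriers are counted from the reactant at its lowest located minimum; unless something else is named they are given in electronic energy, in the gas phase, at ωB97M-V/def2-TZVP//B3LYP-D3(BJ)/def2-SVP.

How high is the barrier, then? The calculation gives a 7.3 kcal/mol barrier in electronic energy above the reactant at its lowest located minimum at ωB97M-V/def2-TZVP//B3LYP-D3(BJ)/def2-SVP in the gas phase. The blind forecast of 28.0 kcal/mol for the barrier in electronic energy above the reactant at its lowest located minimum at ωB97M-V/def2-TZVP//B3LYP-D3(BJ)/def2-SVP in the gas phase came out 20.7 kcal/mol too high.

What else can you quote for this same saddle point? Start with the bare electronic energy and go one kind of energy at a time. Zero-point energy is the vibrational energy that a molecule keeps even at absolute zero. Include it and you arrive at a 7.4 kcal/mol barrier in electronic energy with zero-point energy above the reactant at its lowest located minimum at ωB97M-V/def2-TZVP//B3LYP-D3(BJ)/def2-SVP in the gas phase. Going from electronic energy to electronic energy with zero-point energy at B3LYP-D3(BJ)/def2-SVP in the gas phase moves the barrier, counted from the reactant at its lowest located minimum, by 0.1 kcal/mol, which counts as about the same. Enthalpy brings you to a 6.5 kcal/mol barrier in enthalpy above the reactant at its lowest located minimum at ωB97M-V/def2-TZVP//B3LYP-D3(BJ)/def2-SVP in the gas phase. Going from electronic energy to enthalpy at B3LYP-D3(BJ)/def2-SVP in the gas phase moves the barrier, counted from the reactant at its lowest located minimum, by 0.7 kcal/mol, which counts as about the same.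

And free energy? Here you have a 9.0 kcal/mol barrier in free energy (harmonic, 1 atm) above the reactant at its lowest located minimum at ωB97M-V/def2-TZVP//B3LYP-D3(BJ)/def2-SVP in the gas phase. Going from electronic energy to free energy (harmonic, 1 atm) at B3LYP-D3(BJ)/def2-SVP in the gas phase raises the barrier, counted from the reactant at its lowest located minimum, by 1.7 kcal/mol. Treat the low modes differently and you get an 8.4 kcal/mol barrier in free energy (low modes after Grimme, 1 atm) above the reactant at its lowest located minimum at ωB97M-V/def2-TZVP//B3LYP-D3(BJ)/def2-SVP in the gas phase. Switch the standard state and you find a 9.0 kcal/mol barrier in free energy (harmonic, 1 M) above the reactant at its lowest located minimum at ωB97M-V/def2-TZVP//B3LYP-D3(BJ)/def2-SVP in the gas phase. With both changes you have an 8.4 kcal/mol barrier in free energy (low modes after Grimme, 1 M) above the reactant at its lowest located minimum at ωB97M-V/def2-TZVP//B3LYP-D3(BJ)/def2-SVP in the gas phase.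

From where do you count? So far you have counted from the reactant at its lowest located minimum. The minimum at the reactant end of the path is a starting point of its own, and from there you have a 3.0 kcal/mol barrier in electronic energy above the minimum at the reactant end of the path at ωB97M-V/def2-TZVP//B3LYP-D3(BJ)/def2-SVP in the gas phase.

Where does the step lead? The step has a -11.2 kcal/mol reaction energy in electronic energy between the separate, relaxed molecules of the two sides at ωB97M-V/def2-TZVP//B3LYP-D3(BJ)/def2-SVP in the gas phase. The blind forecast of -22.0 kcal/mol for the reaction energy in electronic energy between the separate, relaxed molecules of the two sides at ωB97M-V/def2-TZVP//B3LYP-D3(BJ)/def2-SVP in the gas phase came out 10.8 kcal/mol too low. The path has a -13.8 kcal/mol reaction energy in electronic energy between the minima at the two ends of the path at ωB97M-V/def2-TZVP//B3LYP-D3(BJ)/def2-SVP in the gas phase. The path also has a -15.2 kcal/mol reaction energy in electronic energy between the minima at the two ends of the path at B3LYP-D3(BJ)/def2-SVP in the gas phase.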